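`O=[C:9]([CH:5]=[N+:1]=[N-:8])[CH2:7]Cc1ccc(Cl)cc1>>[N:8]#[N:1].O=[C:9]=[CH:5][CH2:7]Cc1ccc(Cl)cc1`

`O=[C:9]([CH:5]=[N+:1]=[N-:8])[CH2:7]CF>>[N:8]#[N:1].O=[C:9]=[CH:5][CH2:7]CF`

Each of the two reactions drawn here, read from left to right, is a Wolff rearrangement.

The single change between the two structures stands at the end of the open chain: the 4-chlorophenyl member carries a 4-chlorophenyl ring where the fluoro member carries a fluorine atom. All the reacting atoms are common to the two molecules, and each molecule is an alpha-diazo ketone. The carbonyl carbon C9 bears the oxygen atom, the methylene carbon C7 and the diazo carbon C5, which has one hydrogen. C5 is joined to N1, and N1 to the terminal atom N8, with a formal positive charge on N1 and a formal negative charge on N8. In each reaction the bond C7-C5 forms, and C7-C9 and C5-N1 break. C9-C5 rises to a double bond, and N1-N8 becomes a triple bond. The changed group stands on none of the reacting atoms and next to none of them: it is bonded to the unlabelled methylene carbon, and that carbon is bonded to C7. The products of each reaction are dinitrogen, formed from N1 and N8, and a ketene whose chain, attached at C5, still carries the changed group.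

A barrier means, for both members, the height above the reactant at its lowest located minimum; each structure is the one optimised at B3LYP-D3(BJ)/def2-SVP, whatever the level of its energy; gaps of 1.0 kcal/mol or less are left uncalled; the kind of energy and the medium stay the same throughout: electronic energy, in the gas phase.

At B3LYP-D3(BJ)/def2-SVP the calculation gives 43.4 kcal/mol for the 4-chlorophenyl member and 44.6 kcal/mol for the fluoro member: the two lie 1.2 kcal/mol apart, and the 4-chlorophenyl member has the lower barrier.

At B3LYP-D3(BJ)/def2-TZVP, the 4-chlorophenyl member has a barrier of 37.5 kcal/mol and the fluoro member one of 38.1 kcal/mol, a gap of 0.6 kcal/mol: too close to call.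

With the change of level the 4-chlorophenyl member's barrier moves by -5.9 kcal/mol and the fluoro member's by -6.5 kcal/mol; the gap, the fluoro member's barrier less the 4-chlorophenyl member's, goes from +1.2 kcal/mol to +0.6 kcal/mol: a move of 0.6 kcal/mol.

Among 135 counted pairs that 108 reactions of the class form, a gap moves by 0.6 kcal/mol in the median where a barrier moves by 5.9 kcal/mol (sizes alone), and by 1.1 kcal/mol or less in eight pairs of ten; among the 64 pairs with a called gap at B3LYP-D3(BJ)/def2-SVP the order is the same at B3LYP-D3(BJ)/def2-TZVP for 52, the other way round for none and too close to call for 12; this pair is among those counted.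

Where a further pair of the class comes in, what the gap is at B3LYP-D3(BJ)/def2-SVP serves as the estimate at B3LYP-D3(BJ)/def2-TZVP, and eight of ten stay within 1.1 kcal/mol of that; against a gap's 0.6 kcal/mol, a barrier's own median move is 5.9 kcal/mol: twice as much or more; the 1.1 kcal/mol comes from the spread of the gaps' moves and says nothing of the error of either level.

For this pair the gap's move is 0.6 kcal/mol: within the 1.1 kcal/mol that covers eight cases of ten; the order of the two is called at B3LYP-D3(BJ)/def2-SVP and too close to call at B3LYP-D3(BJ)/def2-TZVP.

How often such an estimate holds was counted on some computed cases of the class; for further cases it may hold less often.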